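A: How far does the barrier of this step differ from one level of theory to the next?

B: Let us start from the drawing, `CC/[CH:4]=[N+:9](/C)[O-:6].CNC(=O)[CH:8]=[CH2:3]>>CC[C@H:4]1[N:9](C)[O:6][C@H:8](C(=O)NC)[CH2:3]1`. C4 carries an ethyl group and one hydrogen, and it is doubly bonded to N9. N9 carries a methyl group and O6, with a formal positive charge on N9 and a formal negative charge on O6. On the other molecule, C8 bears the methylcarbamoyl group and C3 is a methylene end. The two bonds that form are C4-C3 and O6-C8, and the product contains a ring of five atoms: C4, N9, O6, C8 and C3. C4-N9 drops to a single bond, and C3-C8 drops to a single bond.

The step drawn here, read from left to right, is a 1,3-dipolar cycloaddition of a nitrone to an alkene.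

The geometries come from B3LYP-D3(BJ)/def2-SVP: the saddle point and the minima on both sides were optimised there, and every other level in this answer is a single point on those geometries. At the saddle point the reacting atoms form a ring of five atoms, and the structure is endo, with the amide carbonyl group s-cis to the reacting C3-C8 double bond.

Two questions are open. How high is the barrier at the geometry's own level? And what does each other level make of the same structures, for the barrier and for the reaction energy?

What follows is electronic energy at B3LYP-D3(BJ)/def2-SVP in the gas phase, with each barrier counted from the separated molecules, wherever nothing else is named. The calculation finds a barrier that comes to 2.2 kcal/mol in electronic energy above the separated molecules at B3LYP-D3(BJ)/def2-SVP in the gas phase. The step as a whole has a reaction energy that comes to -32.2 kcal/mol in electronic energy between the separate, relaxed molecules of the two sides at B3LYP-D3(BJ)/def2-SVP in the gas phase.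

Now the other levels, one functional after another. The first of them has a barrier that comes to 8.0 kcal/mol in electronic energy above the separated molecules at M06-2X/6-311+G(d,p)//B3LYP-D3(BJ)/def2-SVP in the gas phase, along with a reaction energy that comes to -35.8 kcal/mol in electronic energy between the separate, relaxed molecules of the two sides at M06-2X/6-311+G(d,p)//B3LYP-D3(BJ)/def2-SVP in the gas phase. In electronic energy in the gas phase, the change from B3LYP-D3(BJ)/def2-SVP to M06-2X/6-311+G(d,p)//B3LYP-D3(BJ)/def2-SVP raises the barrier, counted from the separated molecules, by 5.8 kcal/mol.

The same functional with another basis set brings a barrier that comes to 10.2 kcal/mol in electronic energy above the separated molecules at M06-2X/def2-TZVP//B3LYP-D3(BJ)/def2-SVP in the gas phase, along with a reaction energy that comes to -33.7 kcal/mol in electronic energy between the separate, relaxed molecules of the two sides at M06-2X/def2-TZVP//B3LYP-D3(BJ)/def2-SVP in the gas phase. In electronic energy in the gas phase, the change from B3LYP-D3(BJ)/def2-SVP to M06-2X/def2-TZVP//B3LYP-D3(BJ)/def2-SVP raises the barrier, counted from the separated molecules, by 8.0 kcal/mol.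

Another functional enters with a barrier that comes to 8.5 kcal/mol in electronic energy above the separated molecules at ωB97X-D/6-311+G(d,p)//B3LYP-D3(BJ)/def2-SVP in the gas phase, beside a reaction energy that comes to -33.6 kcal/mol in electronic energy between the separate, relaxed molecules of the two sides at ωB97X-D/6-311+G(d,p)//B3LYP-D3(BJ)/def2-SVP in the gas phase. In electronic energy in the gas phase, the change from B3LYP-D3(BJ)/def2-SVP to ωB97X-D/6-311+G(d,p)//B3LYP-D3(BJ)/def2-SVP raises the barrier, counted from the separated molecules, by 6.3 kcal/mol.

Then comes a barrier that comes to 6.0 kcal/mol in electronic energy above the separated molecules at PBE0-D3(BJ)/def2-TZVP//B3LYP-D3(BJ)/def2-SVP in the gas phase, beside a reaction energy that comes to -33.4 kcal/mol in electronic energy between the separate, relaxed molecules of the two sides at PBE0-D3(BJ)/def2-TZVP//B3LYP-D3(BJ)/def2-SVP in the gas phase. In electronic energy in the gas phase, the change from B3LYP-D3(BJ)/def2-SVP to PBE0-D3(BJ)/def2-TZVP//B3LYP-D3(BJ)/def2-SVP raises the barrier, counted from the separated molecules, by 3.8 kcal/mol.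

The remaining level has a reaction energy that comes to -39.5 kcal/mol in electronic energy between the separate, relaxed molecules of the two sides at PBE0-D3(BJ)/def2-SVP//B3LYP-D3(BJ)/def2-SVP in the gas phase. In electronic energy in the gas phase, the change from B3LYP-D3(BJ)/def2-SVP to PBE0-D3(BJ)/def2-SVP//B3LYP-D3(BJ)/def2-SVP lowers the barrier, counted from the separated molecules, by 1.6 kcal/mol. For the barrier itself there are two readings, a barrier that comes to 0.6 kcal/mol in electronic energy above the separated molecules at PBE0-D3(BJ)/def2-SVP//B3LYP-D3(BJ)/def2-SVP in the gas phase and a barrier that comes to 11.3 kcal/mol in electronic energy above the complex of the two partners at PBE0-D3(BJ)/def2-SVP//B3LYP-D3(BJ)/def2-SVP in the gas phase. The depth of the complex is no sharp number here: in a double-zeta basis close partners borrow each other's basis functions, and that lowers both the complex and the transition state by a few kcal/mol against the separated molecules.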